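`O=C1OCCc2c1cccc2[CH:1]=[O:5].[RuH2:6]<-1<-2(<-[C-]#[O+])<-[P](CC[NH:3]1CC[P]2(C)C)(C)C`

The lactone ring fused to the benzene ring, the carbon monoxide and the unnamed hydride on Ru6, and the N3-H3 bond all sit on both sides of this step unchanged: `O=C1OCCc2c1cccc2[CH:1]=[O:5].[RuH2:6]<-1<-2(<-[C-]#[O+])<-[P](CC[NH:3]1CC[P]2(C)C)(C)C>>O=C1OCCc2c1cccc2[CH2:1][O-:5].[RuH+:6]<-1<-2(<-[C-]#[O+])<-[P](C)(CC[NH:3]2CC[P]1(C)C)C`. The step is the shift of a hydride from a pincer complex of ruthenium to a carbonyl group, as far as the ion pair. My substrate is an aldehyde on the benzene ring, with C1 carrying O5 and its own hydrogen. A neural network potential named OrbMol v2 provided both energies and geometries. Now the metal. The ligands on Ru6 at the start include carbon monoxide and an amine pincer with two dimethylphosphino arms, and arrows in the drawing mark ligands that give both electrons of the bond. N3 is the amine nitrogen in the middle of the pincer, bonded to Ru6, and it carries H3, the other hydrogen worth watching here. As drawn, C1-H6 forms, and Ru6-H6 breaks. After the step, C1 is an alkoxide carbon with O5 bearing the negative charge, and Ru6 bears the positive one. At the start the two molecules lie together as one complex.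

The drawing leaves a few things open for me. Does H6 leave the metal altogether? The drawing leaves it out, but at the end H6 is still held by Ru6 as well. And what catches O5 once it takes up the charge? The step ends at an ion pair, in which O5 is held by H3 on N3.

Now for the shape. No bond lengths are given for the start and the end, as too few were checked. The transition state gets all the attention, then, starting with H6 between its partners. C1-H6 is 1.63 Å in the transition state, and Ru6-H6 is 1.75 Å in the transition structure. The angle Ru6-H6-C1 is 144° in the transition state. O5-C1 reads 1.24 Å at the saddle, and Ru6-N3 stands at 2.18 Å at the transition state. Over on the amine side, N3-H3 is 1.03 Å at the saddle point, and O5···H3 is 1.92 Å at the saddle. The angle N3-H3-O5 is 150° at the transition state.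

Last come the energies. OrbMol v2 approximates ωB97M-V/def2-TZVPD, and a small network taught at that level on like steps corrected the electronic energies. The electronic energies contain no zero-point energy, and a hydrogen moves in this step. Barriers are counted from the first minimum, in gas-phase electronic energy. To get across, the pair has to clear a 4.0 kcal/mol barrier. The barrier starts from one conformer and arrangement of the partners, and a lower one may exist. The end minus the start comes to 0.4 kcal/mol, and the two count as level.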